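Notes to self on this step: `COC(=O)[N-:5][N+:3](C)=[CH2:9].C1CC1[C:2]#[CH:1]>>COC(=O)[N:5]1[N:3](C)[CH2:9][CH:1]=[C:2]1C1CC1`.

The forecaster reasoned that C9 would be the electrophilic end of the dipole because it sat on the iminium nitrogen N3, and that N5 would be the nucleophilic end. The step drawn here, read from left to right, is a 1,3-dipolar cycloaddition of an azomethine imine to an alkyne. Partner A is `[CH2:9]=[N+:3](C)[N-:5]C(=O)OC`, which bears N3, N5 and C9, and partner B is `[CH:1]#[C:2]C1CC1`, which bears C1 and C2.

Reading the drawing: N3 carries a methyl group and the formal positive charge, and N5 carries the formal negative charge and the methyl ester group. C9 is a methylene end bonded to N3. C2 carries the cyclopropyl ring, while C1 is the terminal alkyne carbon. Two bonds form, C9-C1 and N5-C2. C9-N3 drops to a single bond and C1-C2 drops to a double bond. The two nitrogens are bonded to each other in partner A and in the product. The product has a five-membered ring with both nitrogens in it.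

The forecaster expected the nucleophilic power of N5 to be tempered by delocalisation into the ester carbonyl. It reasoned that attack at the open terminal carbon C1 would leave positive character on C2, and that the cyclopropyl ring would stabilise that character well. The forecaster guessed a distance for each forming bond at the transition state, and it expected N5-C2 to be noticeably the longer one.

The barrier came next. The forecaster reasoned that the acyl group on N5 would lower the energy of the dipole and make it less reactive, and that an alkyne would be a somewhat unwilling partner. It expected the cyclopropyl group to raise the donor character of the alkyne, and it judged that the regiochemistry would suit the electronic preference. The forecaster guessed a barrier from these opposing effects. Both bonds would still be long at the saddle point and the ring only partly developed, so the forecaster expected a central transition state.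

Now the saddle point itself. The calculation locates it with a single imaginary frequency of 345i cm-1, and the path runs in one stage.

How long are the two new contacts there? The optimised structure has C9-C1 measuring 2.19 Å at the transition state. The forecast of 2.15 Å for C9-C1 proved 0.04 Å too short, which counts as a hit. On the nitrogen side the structure has N5-C2 measuring 2.42 Å. The forecast of 2.45 Å for N5-C2 proved 0.03 Å too long, which counts as a hit. For scale, the finished ring has C9-C1 measuring 1.51 Å at the product end of the path and N5-C2 measuring 1.42 Å.

One convention for what comes next: bond orders are Wiberg bond orders in the IAO basis and charges are IAO charges, at B3LYP-D3(BJ)/def2-SVP. How far have the bonds come? Back at the transition state, the calculation has C9-C1 with a bond order of 0.32 at the transition state and N5-C2 with a bond order of 0.19. The multiple bonds stand at C9-N3 with a bond order of 1.43 and C1-C2 with a bond order of 2.52. C9-C1 stands at 32% of its change in bond order, and N5-C2 stands at 18% of its change in bond order. On average the two forming bonds stand at 25% of their change in bond order. The blind forecast that the transition state would be central does not hold: the saddle point is early.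

What does the motion look like over the saddle point? Of the stretching of the two forming bonds in the imaginary mode, C9-C1 makes up 80%. Along the path N5-C2 lags behind C9-C1, and the calculation assigns a synchronicity of 0.74 at the transition state.

Energies close these notes. The level is ωB97M-V/def2-TZVP//B3LYP-D3(BJ)/def2-SVP in the gas phase, the energies are given in electronic energy and a barrier is counted from the complex of the two partners, unless something else is named. The whole step comes to a -58.1 kcal/mol reaction energy at ωB97M-V/def2-TZVP//B3LYP-D3(BJ)/def2-SVP in the gas phase, in electronic energy, between the minima at the two ends of the path.

A check on the medium: at B3LYP-D3(BJ)/def2-SVP, in electronic energy, the SMD (solvation model based on density) continuum model of toluene in place of the gas phase raises the barrier, counted from the separated molecules, by 1.7 kcal/mol. A second check: at B3LYP-D3(BJ)/def2-SVP, in electronic energy, the SMD (solvation model based on density) continuum model of acetonitrile in place of the gas phase raises the barrier, counted from the separated molecules, by 3.6 kcal/mol.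

How high is the climb? Keeping the structures of the saddle point and of the minima on both sides as B3LYP-D3(BJ)/def2-SVP gave them, the barrier in electronic energy above the complex of the two partners in the gas phase is 9.4 kcal/mol at B3LYP-D3(BJ)/def2-SVP, 8.7 kcal/mol at B3LYP-D3(BJ)/6-31G(d), 7.7 kcal/mol at PBE0-D3(BJ)/def2-SVP, 11.9 kcal/mol at ωB97X-D/def2-SVP and 13.3 kcal/mol at ωB97M-V/def2-TZVP. The blind forecast of 19.0 kcal/mol for the barrier in electronic energy above the complex of the two partners at ωB97M-V/def2-TZVP//B3LYP-D3(BJ)/def2-SVP in the gas phase proved 5.7 kcal/mol too high.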